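Which bonds have to be made and broken in this step, `[CH:5]#[CH:2].c1ccc2c(c1)O[B:1]([Cl:8])O2>>c1ccc2c(c1)O[B:1](/[CH:5]=[CH:2]\[Cl:8])O2`?

Start with the labels: C5-B1 and C2-Cl8 have to form, and B1-Cl8 has to break. As drawn, from left to right, this step is a haloboration of an alkyne, boron and the halogen adding to one side over four centres.

Take the two molecules in turn. `[CH:5]#[CH:2]` is ethyne, with C5 and C2 joined by a triple bond and one hydrogen on each carbon. `[Cl:8][B:1]1Oc2ccccc2O1` is a boron chloride: B1 carries Cl8 and two oxygen atoms, and these oxygens belong to a five-membered ring that also holds two neighbouring carbons of a benzene ring. B1 has three neighbours. In the product `[Cl:8]/[CH:2]=[CH:5]\[B:1]1Oc2ccccc2O1`, C5 carries B1, C2 carries Cl8, and C5-C2 is drawn as a double bond. Cl8 passes from B1 to C2, and on B1 the third neighbour is now C5 in the place of chlorine. The drawing places B1 and Cl8 cis to each other across the C5-C2 double bond.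

The geometries are those optimised in the gas phase, and a solvent model enters by single-point energies on them; all barriers rest on electronic energies from B3LYP-D3(BJ)/def2-SVP; every barrier is taken from the separated molecules. For this step a barrier of 26.2 kcal/mol in the gas phase stands beside one of 23.6 kcal/mol in a conductor-like polarizable continuum model of acetonitrile, and the shift is -2.6 kcal/mol. With 56 steps of this class counted, the barrier shifts by a median of -3.3 kcal/mol, in eight of ten steps by -5.6 kcal/mol to -1.0 kcal/mol; this step is one of the counted; it lies within that span. Should a further step of the class come up, to get the barrier in the conductor-like model of acetonitrile, take 3.3 kcal/mol off the one in the gas phase, plus or minus 2.3 kcal/mol, the span's greatest distance from the median; no error of a continuum model is in that margin, only the spread of the shift; with 2.3 kcal/mol of margin on 3.3 kcal/mol, eight cases of ten share the sign of the shift, while its size runs from -5.6 kcal/mol to -1.0 kcal/mol. This step's barrier by the rule is 26.2 kcal/mol less 3.3 kcal/mol, which is 22.9 kcal/mol; the calculation in the conductor-like model of acetonitrile gives 23.6 kcal/mol, so that 0.7 kcal/mol lies between the two, inside the margin; the barrier in the gas phase, left as it is, lies 2.6 kcal/mol from the value computed in the conductor-like model of acetonitrile.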